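In `CC[C:8](C)=[C:6]=O`, ethylmethylketene, the reacting carbon C8 bears an ethyl group and a methyl group, and its neighbour C6 bears the molecule's oxygen, which carries no label in the drawing. In `ClC=[C:5]=[O:2]`, chloroketene, the reacting carbon C5 bears the labelled oxygen O2, and its neighbour outside the reacting set is a carbon with one chlorine and one hydrogen. The chlorine therefore stands one atom away from C5. Each molecule is a chain of two adjacent double bonds: carbon to carbon, then carbon to oxygen. C6 and C5 are the central carbons of these chains, C8 is a carbon end of one chain, and O2 is the oxygen end of the other.

The drawn structures give the two ends of one step and the connectivity that differs between them. The C8-C5 bond forms between the disubstituted carbon of ethylmethylketene and the central carbon of chloroketene, and the C6-O2 bond forms between the central carbon of ethylmethylketene and the oxygen of chloroketene. The C8-C6 bond drops to a single bond, and the C5-O2 bond drops to a single bond.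

The product is `CC[C@:8]1(C)/[C:5](=C/Cl)[O:2][C:6]1=O`, and it contains a four-membered ring. The ring atoms are C8, C5, O2 and C6, in that sequence. The ethyl and methyl groups both remain on C8, which is now a ring carbon with four carbon neighbours. C6 keeps its oxygen as a carbonyl group outside the ring. C5 carries the chlorine-bearing carbon outside the ring through a double bond, and that carbon retains its chlorine and its hydrogen.

As drawn, this reaction is a [2+2] cycloaddition of two ketenes to a 4-alkylidene beta-lactone (the diketene type); a card of that class is counted over 44 such reactions that we have computed ourselves, each with a path that joins its two ends; all of them pair ketene or a monosubstituted ketene with a disubstituted ketene, and have 8 to 10 non-hydrogen atoms in all. A barrier counts from the separated molecules; all energies are electronic, at ωB97M-V/def2-TZVP//B3LYP-D3(BJ)/def2-SVP in the gas phase. The card's barriers have a median of 15.7 kcal/mol; eight of ten lie between 9.5 kcal/mol and 20.2 kcal/mol. With each member left out in turn, the median of the others misses its barrier by 3.5 kcal/mol on the mean and comes within two kcal/mol for 43% of them. Made without this reaction, the estimate is 15.9 kcal/mol. Its calculated barrier is 8.9 kcal/mol. Against the card's middle eight tenths this barrier lies under the span's lower end. The estimate is 7.0 kcal/mol too high; this miss is larger than the card's mean error, 3.5 kcal/mol. At the saddle point, for C8-C5 the card's middle eight tenths run from 1.63 Å to 2.05 Å, the card's estimate is 1.92 Å, the calculated length 1.65 Å; for C6-O2 the card's middle eight tenths run from 2.18 Å to 2.51 Å, the card's estimate is 2.42 Å, the calculated length 2.44 Å. Judged by how far the bond changes have come, the transition state is central.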